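Notes to self on the ring closure of `C=C=CC(C)N=C` to `C=C1[CH-][C@H](C)[N+]1=C`, labelled as `CC([N:1]=[CH2:7])[CH:3]=[C:2]=[CH2:9]>>C[C@@H]1[N+:1](=[CH2:7])[C:2](=[CH2:9])[CH-:3]1`.

The forecaster thought at once of an intramolecular nucleophilic addition, with the lone pair on the imine nitrogen expected to attack the middle carbon of the allene. What the drawings show: N1-C2 forms, nothing breaks, and a four-membered ring closes. In the product N1 carries a formal positive charge and C3 a formal negative one, with C9 left as an exocyclic methylene on C2 and C7 still double-bonded to N1.

Now the forecaster's case for the barrier. The forecaster reasoned that a ring this small would force the allene to bend before overlap could become useful. It reasoned that the product should separate charge with nothing around to stabilise it, and that the negative carbon would get only weak help from the neighbouring methylene. The forecaster judged the nitrogen a middling nucleophile and the allene carbon a middling electrophile, so the push was expected to be weak. The methyl group was thought to matter hardly at all. All of this should, in the forecaster's view, push the barrier up.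

On the look of the saddle point, the forecaster argued that a climb of this kind should put the transition state close to the product side. It pictured the ring almost shut, the allene bent and the charge already developed. The new bond was expected to be longer than the final single bond but already closed in.

On to the calculation, geometry to start with. The optimised saddle point has a single imaginary frequency of 573i cm-1, and the path has a single stage. It shows N1-C2 measuring 1.73 Å at the transition state, against N1-C2 measuring 1.45 Å at the product end of the path. For that distance, the blind forecast of 1.85 Å for N1-C2 at the transition state is 0.12 Å longer than the calculated value and counts as a hit.

A convention to remember for what comes next: charges are IAO charges and bond orders are Wiberg bond orders in the IAO basis. The new bond shows up with an N1-C2 bond order of 0.61 at the transition state. Around it the calculation finds a C3-C2 bond order of 1.53, a C9-C2 bond order of 1.69 and a C7-N1 bond order of 1.79. Charges go in pairs. Nitrogen is found as N1 with a charge of -0.24 e at the reactant end of the path and as N1 with a charge of -0.07 e at the transition state. The carbon it attacks appears as C2 with a charge of 0.03 e at the reactant end of the path and as C2 with a charge of 0.13 e at the transition state. In terms of progress, N1-C2 has covered 63% of the way to its product bond order. Where the saddle point lies along the path: the blind forecast that the transition state would be late holds: the saddle point is late.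

Energies to finish. Convention again: energies are given in electronic energy at B3LYP-D3(BJ)/def2-SVP in the gas phase, unless something else is named, and a barrier is counted from the minimum at the reactant end of the path. The two ends of the path are separated by a reaction energy in electronic energy between the minima at the two ends of the path at B3LYP-D3(BJ)/def2-SVP in the gas phase that comes to 33.6 kcal/mol. Single points on the same geometries return a 48.2 kcal/mol barrier in electronic energy above the minimum at the reactant end of the path at M06-2X/def2-TZVP//B3LYP-D3(BJ)/def2-SVP in the gas phase. The other functional yields a 47.9 kcal/mol barrier in electronic energy above the minimum at the reactant end of the path at ωB97M-V/def2-TZVP//B3LYP-D3(BJ)/def2-SVP in the gas phase. At the level of the geometry itself the climb comes out as a 43.4 kcal/mol barrier in electronic energy above the minimum at the reactant end of the path at B3LYP-D3(BJ)/def2-SVP in the gas phase. The blind forecast of 38.0 kcal/mol for the barrier in electronic energy above the minimum at the reactant end of the path at B3LYP-D3(BJ)/def2-SVP in the gas phase lies 5.4 kcal/mol under the calculated value.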